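Note to self: one step, one saddle point, several levels. The alkene `C/[CH:10]=[CH:3]/OC(F)(F)F` has a methyl group on C10 and a trifluoromethoxy group on C3, so each end of the double bond carries one substituent. The partner `CC(C)[C:2](=[O:7])[O:8][OH:6]` has an isopropyl group on the carbonyl carbon C2. C2 holds O7 as its carbonyl oxygen and O8 as the link to O6, and O6 bears H6. Both sides written out: `C/[CH:10]=[CH:3]/OC(F)(F)F.CC(C)[C:2](=[O:7])[O:8][OH:6]>>C[C@@H:10]1[C@@H:3](OC(F)(F)F)[O:6]1.CC(C)[C:2]([OH:7])=[O:8]`.

The step drawn here, read from left to right, is an epoxidation of an alkene by a peracid (the Prilezhaev reaction).

Reading the bonds off the drawing, O6 ends up bound to both alkene carbons. C10-O6 forms, C3-O6 forms, and O6-O8 breaks. C10-C3 drops to a single bond. O6-H6 breaks and H6-O7 forms. On the acid side, C2-O7 drops to a single bond and O8-C2 rises to a double bond. The drawn product has a three-membered ring of two carbons and one oxygen.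

The saddle point and the minima on both sides were optimised at B3LYP-D3(BJ)/def2-SVP, and every other level here is a single point on those structures. How high is the barrier at that geometry's own level? What does each other level give for this saddle point? How far does each of those numbers lie from the starting one?

Convention for these notes: energies are given in electronic energy at B3LYP-D3(BJ)/def2-SVP in the gas phase, unless something else is named, and a barrier is counted from the separated molecules. For the optimised saddle point, the calculation gives a 12.1 kcal/mol barrier in electronic energy above the separated molecules at B3LYP-D3(BJ)/def2-SVP in the gas phase. The next single point yields a 17.0 kcal/mol barrier in electronic energy above the separated molecules at B3LYP/def2-SVP//B3LYP-D3(BJ)/def2-SVP in the gas phase. Taking the other basis set, the computed value is a 15.0 kcal/mol barrier in electronic energy above the separated molecules at B3LYP-D3(BJ)/def2-TZVP//B3LYP-D3(BJ)/def2-SVP in the gas phase. The last entry for this saddle point is a 24.5 kcal/mol barrier in electronic energy above the separated molecules at ωB97M-V/def2-TZVP//B3LYP-D3(BJ)/def2-SVP in the gas phase.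

Now the two sides as relaxed molecules, same order of levels. The starting entry is a -51.5 kcal/mol reaction energy in electronic energy between the separate, relaxed molecules of the two sides at B3LYP-D3(BJ)/def2-SVP in the gas phase. Next comes a -51.6 kcal/mol reaction energy in electronic energy between the separate, relaxed molecules of the two sides at B3LYP/def2-SVP//B3LYP-D3(BJ)/def2-SVP in the gas phase. The third entry is a -48.4 kcal/mol reaction energy in electronic energy between the separate, relaxed molecules of the two sides at B3LYP-D3(BJ)/def2-TZVP//B3LYP-D3(BJ)/def2-SVP in the gas phase. The fourth is a -53.5 kcal/mol reaction energy in electronic energy between the separate, relaxed molecules of the two sides at ωB97M-V/def2-TZVP//B3LYP-D3(BJ)/def2-SVP in the gas phase.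

Back to the barrier, with each level set against the geometry's own. Taking the levels in the same order, from B3LYP-D3(BJ)/def2-SVP to B3LYP/def2-SVP//B3LYP-D3(BJ)/def2-SVP the barrier, counted from the separated molecules, rises by 4.9 kcal/mol; both barriers are in electronic energy in the gas phase. For the next pair, from B3LYP-D3(BJ)/def2-SVP to B3LYP-D3(BJ)/def2-TZVP//B3LYP-D3(BJ)/def2-SVP the barrier, counted from the separated molecules, rises by 2.9 kcal/mol; both barriers are in electronic energy in the gas phase. For the final pair, from B3LYP-D3(BJ)/def2-SVP to ωB97M-V/def2-TZVP//B3LYP-D3(BJ)/def2-SVP the barrier, counted from the separated molecules, rises by 12.4 kcal/mol; both barriers are in electronic energy in the gas phase.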